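`C[CH:1]=[N+:9]=[N-:7].CC[C:4]#[C:6]C`

One group changes and nothing else: C4 carries ethyl in one reaction and methoxymethyl in the other. The ethyl member is drawn as `C[CH:1]=[N+:9]=[N-:7].CC[C:4]#[C:6]C>>CC[C:4]1=[C:6](C)[C@H:1](C)[N:9]=[N:7]1`, and the methoxymethyl member as `C[CH:1]=[N+:9]=[N-:7].COC[C:4]#[C:6]C>>COC[C:4]1=[C:6](C)[C@H:1](C)[N:9]=[N:7]1`. Read the drawings atom by atom. In `C[CH:1]=[N+:9]=[N-:7]`, C1 is the carbon end and N7 the terminal nitrogen; C4 and C6 are the two carbons of the triple bond. C1-C6 forms, N7-C4 forms, and the drawn product holds a ring of five atoms. The varied group stands directly on C4, an atom that gains a bond. The carbon attached to C4 is a methylene in both groups; what differs is what stands on it, a methyl group or a methoxy group.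

A sceptic wants three things settled before saying anything about this change. Does the barrier respond at all? If it does, what differs between the members at the transition state, and at which atom? And does the end of the step differ too?

Terms come before numbers: unless something else is named, an energy here is an electronic energy at ωB97M-V/def2-TZVP on geometries from B3LYP-D3(BJ)/def2-SVP in the gas phase and a barrier is counted from the separated molecules. In the calculation, from the ethyl member to the methoxymethyl member the barrier in electronic energy above the separated molecules at ωB97M-V/def2-TZVP//B3LYP-D3(BJ)/def2-SVP in the gas phase goes down by 2.3 kcal/mol, from 17.5 kcal/mol to 15.2 kcal/mol.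

That is a statement about energy alone. What has to be examined next is each member's transition state, and again the terms come first: by bond order is meant the Wiberg bond order in the IAO basis, by charge the IAO charge, at B3LYP-D3(BJ)/def2-SVP. The new bond that touches the varied group is N7-C4. The atom to ask about is C4 itself. What charge does it carry at the saddle point of each member? The charge on C4 at the transition state of the methoxymethyl member, -0.11 e, is more negative than that at the transition state of the ethyl member, -0.08 e.

That is one atom. The other new bond, C1-C6, is still open, along with the atoms at its ends. How far have the two new bonds come, what sits on C1, N7 and C6, and how evenly does the change run? The two members are about the same in the mean share of their change in bond order that the two forming bonds have made, the charge on C1, the charge on N7, the charge on C6 and the synchronicity, all at the transition state.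

Where on the path does the saddle point lie? The transition state is early in both members.

And where does the step end? In the calculation, the reaction energy in electronic energy between the separate, relaxed molecules of the two sides at ωB97M-V/def2-TZVP//B3LYP-D3(BJ)/def2-SVP in the gas phase for the ethyl member, -58.4 kcal/mol, and that for the methoxymethyl member, -58.9 kcal/mol, are about the same.

One check remains: does the ordering of the two barriers hang on the level of the energies? The barrier in electronic energy above the separated molecules at B3LYP-D3(BJ)/def2-SVP in the gas phase for the ethyl member, 14.4 kcal/mol, is higher than that for the methoxymethyl member, 12.1 kcal/mol.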